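Take the reaction as drawn, and start with the groups on the reacting atoms: `FC(F)(F)[C:2]#[N+:4][O-:1].C/[CH:3]=[N:5]/C>>C[C@@H:3]1[O:1][N:4]=[C:2](C(F)(F)F)[N:5]1C`. The step drawn here, read from left to right, is a 1,3-dipolar cycloaddition of a nitrile oxide to an imine. What do you see on the left? One molecule, `[O-:1][N+:4]#[C:2]C(F)(F)F`, is the nitrile oxide, with a chain of three reacting atoms: C2, N4 and O1. C2 carries a trifluoromethyl group and is triple-bonded to N4. N4 bears a formal positive charge, and O1, at the end of the chain, bears a formal negative charge. The other molecule, `C/[CH:3]=[N:5]/C`, is the imine, with two reacting atoms, C3 and N5, joined by a double bond. C3 carries a methyl group and a hydrogen, and N5 carries a methyl group. Neither molecule contains a ring.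

Which ends meet? Read the labels on the right. Two new bonds form: C2-N5 joins the carbon of the nitrile oxide to the imine nitrogen, and O1-C3 joins the oxygen of the nitrile oxide to the imine carbon. And what becomes of the multiple bonds? C2-N4 drops from a triple to a double bond, and N5-C3 drops to a single bond. Does anything leave? No: no hydrogen moves, and the product holds every atom of both molecules.

So what is new in `C[C@@H:3]1[O:1][N:4]=[C:2](C(F)(F)F)[N:5]1C`? It has a ring of five atoms, O1, N4, C2, N5 and C3, and both formal charges are gone. C3 now bears four different groups, namely hydrogen, methyl, O1 and N5, so it is a stereocentre, drawn in one configuration.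

Counted from the separated molecules; in this class two molecules meet at the saddle point; all at B3LYP-D3(BJ)/def2-SVP in the gas phase, the geometries and harmonic frequencies too. Vibrations keep half a quantum each even at absolute zero: the zero-point energy; its change on the way to the saddle point goes into the barrier. A correction of +0.7 kcal/mol leads from 2.1 kcal/mol in electronic energy to 2.8 kcal/mol with zero-point energy. In the 57 reactions counted for this class the median correction is +0.8 kcal/mol, four in five from +0.5 kcal/mol to +1.4 kcal/mol. A margin of 0.6 kcal/mol around the electronic barrier plus 0.8 kcal/mol took in at least four in five of these reactions: keep it for a further reaction. Here: 2.1 kcal/mol plus 0.8 kcal/mol makes 2.9 kcal/mol, against 2.8 kcal/mol computed: 0.1 kcal/mol apart, inside the margin.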